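`C[C:8]#[N+:3][O-:2].c1coc([C:7]#[N:5])n1`

The ring to keep in view is the one the reacting atoms form at the saddle point: five atoms, C8, N3, O2, C7 and N5, all labelled in the reaction as drawn, `C[C:8]#[N+:3][O-:2].c1coc([C:7]#[N:5])n1>>C[c:8]1[n:3][o:2][c:7](-c2ncco2)[n:5]1`. The step drawn here, read from left to right, is a 1,3-dipolar cycloaddition of a nitrile oxide to a nitrile.

Left of the arrow stand two molecules. One is acetonitrile oxide, `C[C:8]#[N+:3][O-:2]`: C8 is joined to N3 by a triple bond, N3 is joined to O2 by a single bond, the formal plus charge stands on N3 and the formal minus charge on O2. The other is `[N:5]#[C:7]c1ncco1`, an oxazole with a cyano group: C7 is the cyano carbon, N5 the cyano nitrogen, and a triple bond joins them. Right of the arrow stands one molecule, `Cc1noc(-c2ncco2)n1`, an oxadiazole with no formal charges.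

Now the account of the bonds. Two bonds form. C8-N5 is a new bond, from the carbon end of the nitrile oxide to the nitrogen of the cyano group. O2-C7 is a new bond, from the oxygen end of the nitrile oxide to the cyano carbon. C8-N3 is triple on the left and a ring bond on the right, and N5-C7 likewise. N3-O2 is drawn single on both sides. Nothing leaves: every atom of both partners is in the product. Going round the new ring from C8 gives N3, O2, C7, N5 and back to C8, a ring of five atoms.

What the reacting atoms carry, as drawn: C8 bears a methyl group, and it stays on C8 in the product. C7 bears the oxazole ring, joined through the ring carbon that stands between the ring oxygen and the ring nitrogen, and that link stays as well. N3, O2 and N5 carry no substituent. The product therefore has a methyl group on one carbon of the new ring and an oxazole on the other.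

Counted from the complex of the two partners, the energies are electronic, at B3LYP-D3(BJ)/def2-SVP in the gas phase; how far a bond has come is measured by the share made of its change in Wiberg bond order from end to end of the path. 18.1 kcal/mol up to the saddle point, -48.9 kcal/mol from end to end of the path. The saddle point in numbers: C8-N5 2.06 Å (bond order 0.30) and O2-C7 2.19 Å (bond order 0.23). The 59 steps of its class, computed alike, have a median of 21% for how far the two forming bonds have come at the saddle point, and eight of ten lie between 19% and 23%; here it is 23% on the mean: this step lies at the upper edge of that span, within a point of its end. Halved at the median of their reaction energies, -52.5 kcal/mol, these steps show a median of 20% at the saddle points of the more downhill half and of 22% in the other half: in this class the bonds have come less far at the saddle points of the more downhill steps; this step is of the less downhill half. Three classes, computed alike and ordered by their median reaction energies, each with that median and, behind it, the median of how far the bonds have come at its saddle points: this step's class, 59 steps: -52.5 kcal/mol, 21%; a transfer of two hydrogens from an amine borane to a carbonyl group, 151 steps: -16.4 kcal/mol, 38%; a loss of dinitrogen from a 2,5-disubstituted tetrazole to a nitrile imine, 256 steps: +19.1 kcal/mol, 68%. In this step's class the bonds have come within 2 points of the class's median in eight of ten or more of the steps: so much to allow for on a next step of the class; less far the more downhill that next step is.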